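`c1ccc(C[C@H:5]([CH:4]=[CH2:3])[S:9][C:1]#[N:2])cc1`

The ring to keep in view has six atoms: S9, C1, N2, C3, C4, C5, and back to S9. Here is the reaction as drawn: `c1ccc(C[C@H:5]([CH:4]=[CH2:3])[S:9][C:1]#[N:2])cc1>>c1ccc(C/[CH:5]=[CH:4]\[CH2:3][N:2]=[C:1]=[S:9])cc1`. In the reactant C5 carries three things besides its hydrogen: a benzyl group, the vinyl group made of C4 and C3, and S9. S9 is bonded to C1, and C1 is triple-bonded to N2. Read from N2 through C1, S9, C5 and C4 to C3, the six atoms form an open chain in the reactant; a bond between the two ends closes the ring. The phenyl ring lies outside the six atoms, on the methylene carbon attached to C5.

As drawn, from left to right, this step is a [3,3]-sigmatropic rearrangement of an allylic cyanate or thiocyanate to an isocyanate or isothiocyanate.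

One bond forms, N2-C3, and one breaks, S9-C5. S9 stays on C1 and comes off C5; C3 stays on C4 and takes up N2. C4 stands in the middle of the allyl unit, bonded to C3 and C5 in both drawn structures. In the product C5-C4 rises to a double bond, C4-C3 drops to a single bond, and C1-S9 rises to a double bond, while N2-C1 is drawn double where the reactant has it triple. C3 in the product is a methylene carbon bonded to N2, and S9 is a terminal atom, bonded only to C1.

Two conventions for these notes. The setting, unless another is named: electronic energy, B3LYP-D3(BJ)/def2-SVP, the gas phase; a barrier is measured from the minimum at the reactant end of the path. By bond order is meant the Wiberg bond order in the IAO basis.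

Walking from the reactant end, the atoms to watch are N2, C3, S9 and C5. The point at 3% of the stretch of the path in which the bonds change has an electronic energy at B3LYP-D3(BJ)/def2-SVP in the gas phase of 6.0 kcal/mol above the minimum at the reactant end of the path, with 2.84 Å for N2-C3 (bond order 0.02), 2.03 Å for S9-C5 (0.80).

Do N2-C3 and S9-C5 change together or one after the other? Along the path N2-C3 lags behind S9-C5. Bond by bond, S9-C5 has made half of its change by 37% of the stretch of the path in which the bonds change, and N2-C3 has made half of its change by 65% of that stretch. The path runs in one stage.

Where does the transition state lie? The transition state lies at 52% of the stretch of the path in which the bonds change. Look at N2-C3 and S9-C5 there. The point at 52% of the stretch of the path in which the bonds change has an electronic energy at B3LYP-D3(BJ)/def2-SVP in the gas phase of 17.2 kcal/mol above the minimum at the reactant end of the path, with 2.17 Å for N2-C3 (bond order 0.29), 2.66 Å for S9-C5 (0.28).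

How far have the two bonds come at that spot? The two forming and breaking bonds have made 49% of their change in bond order at the transition state, on average: by that measure (under 40% early, over 60% late) it is central; where it lies on the way, in per cent of the stretch, is another measure. The calculation gives a 17.2 kcal/mol barrier at B3LYP-D3(BJ)/def2-SVP in the gas phase, in electronic energy, above the minimum at the reactant end of the path. A second level of theory gives a 26.1 kcal/mol barrier at ωB97M-V/def2-TZVP//B3LYP-D3(BJ)/def2-SVP in the gas phase, in electronic energy, above the minimum at the reactant end of the path.

The point at 52% of the stretch of the path in which the bonds change is not the path's end: its energy stands 28.7 kcal/mol above the minimum at the product end of the path. The whole step has a reaction energy of -11.5 kcal/mol at B3LYP-D3(BJ)/def2-SVP in the gas phase, in electronic energy, between the minima at the two ends of the path. For steps of this kind the more reliable ωB97M-V/def2-TZVP puts the reaction energy about 6 kcal/mol higher than B3LYP-D3(BJ)/def2-SVP does, which would make it about -6 kcal/mol for this step.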